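A: The ring of `N#CC[CH:3]1[CH2:5][C:6](=O)[CH2:7]1` has four carbons. C6 carries the carbonyl oxygen. C3 carries the only side chain, a methylene that bears the cyano group. C5 and C7 are plain ring methylenes, and each links C3 to C6.

B: Which bonds have to change?

A: C5-C3 and C7-C6 break, while C5-C6 and C3-C7 each rise to a double bond. That frees `C=CCC#N` and `C=C=O`.

B: What kind of step is that?

A: The step drawn here, read from left to right, is a [2+2] cycloreversion of a cyclobutanone to a ketene and an alkene.

B: What would one expect from the structures alone?

A: The forecaster reasoned that two sigma bonds are traded for two pi bonds. It expected the new ketene double bond to be a rather weak pi system. The forecaster concluded that the products would be less stable than the ring.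

B: And the climb to the saddle point?

A: The forecaster thought that a concerted cleavage of two sigma bonds in a four-membered ring would be no smoothly allowed thermal process. The alkyl substituent at C3 should help only a little. The forecaster argued that forcing thermal conditions would be needed.

B: Then let us fix the footing for the energies.

A: The level is ωB97M-V/def2-TZVP//B3LYP-D3(BJ)/def2-SVP in the gas phase and the energies are given in electronic energy, unless something else is named; a barrier is counted from the reactant at its lowest located minimum.

B: Start with the two sides of the step.

A: The step carries a 26.9 kcal/mol reaction energy in electronic energy between the separate, relaxed molecules of the two sides at ωB97M-V/def2-TZVP//B3LYP-D3(BJ)/def2-SVP in the gas phase. The blind forecast of 27.0 kcal/mol for the reaction energy in electronic energy between the separate, relaxed molecules of the two sides at ωB97M-V/def2-TZVP//B3LYP-D3(BJ)/def2-SVP in the gas phase was 0.1 kcal/mol too high, which counts as a hit.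

B: Now the saddle point.

A: The calculation arrives at a barrier in electronic energy above the reactant at its lowest located minimum at ωB97M-V/def2-TZVP//B3LYP-D3(BJ)/def2-SVP in the gas phase that comes to 58.6 kcal/mol. On that climb, the blind forecast of 54.0 kcal/mol for the barrier in electronic energy above the reactant at its lowest located minimum at ωB97M-V/def2-TZVP//B3LYP-D3(BJ)/def2-SVP in the gas phase was 4.6 kcal/mol too low.

B: What do other levels give on the same geometries?

A: With the saddle point and the minima on both sides kept as optimised at B3LYP-D3(BJ)/def2-SVP, the barrier in electronic energy above the reactant at its lowest located minimum in the gas phase comes to 53.5 kcal/mol at B3LYP-D3(BJ)/def2-SVP, 56.6 kcal/mol at M06-2X/def2-TZVP, 59.4 kcal/mol at PBE0-D3(BJ)/def2-SVP and 58.6 kcal/mol at ωB97M-V/def2-TZVP.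

B: How does each compare with the level that supplied the geometries?

A: Set against B3LYP-D3(BJ)/def2-SVP, M06-2X/def2-TZVP//B3LYP-D3(BJ)/def2-SVP raises the barrier, counted from the reactant at its lowest located minimum, by 3.1 kcal/mol, both in electronic energy in the gas phase. Likewise, set against B3LYP-D3(BJ)/def2-SVP, PBE0-D3(BJ)/def2-SVP//B3LYP-D3(BJ)/def2-SVP raises the barrier, counted from the reactant at its lowest located minimum, by 5.9 kcal/mol, both in electronic energy in the gas phase.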